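In the reactant `C/[C:6]([CH-:2][N+:3]#[C:8]c1ccc(Br)cc1)=[N:7]\C1CC1`, a para-bromophenyl group sits on C8, a cyclopropyl group on N7 and a methyl group on C6, while C2 carries one hydrogen. The product is `C[c:6]1[cH:2][n:3][c:8](-c2ccc(Br)cc2)[n:7]1C1CC1`. The step drawn here, read from left to right, is a ring closure of a C-imidoyl nitrile ylide to an imidazole. The reactant is an open chain, neutral overall, with formal charges on adjacent atoms: minus on C2 and plus on N3. Its chain holds a triple bond between N3 and C8 and a double bond between C6 and N7, with C2 standing between N3 and C6. C8 and N7 are the two ends of this chain. The product is a neutral molecule built on a five-membered ring. One new bond appears on the product side: C8-N7 forms and closes the ring, joining the carbon that bears the aryl group to the nitrogen that bears the cyclopropyl group. No bond breaks as drawn. The ring atoms of the product run C6, C2, N3, C8 and N7. In the drawing of that ring, C2-C6 rises to a double bond and C6-N7 drops to a single bond, while C8-N3 changes from a triple to a double bond. The formal charges on C2 and N3 are gone on the product side. N7 now has three bonded neighbours, one of them the new partner C8.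
In this class one molecule becomes another; the two reaction energies told here are taken between the reactant and the product, each at its lowest located minimum, as the product side's energy less the reactant side's; geometries, harmonic frequencies and energies are all computed at B3LYP-D3(BJ)/def2-SVP in the gas phase; each species counts as an ideal gas at 1 atm, 298.15 K; what is called the entropy term is minus the temperature times the change of entropy: plus where entropy is lost, minus where it is gained. In electronic energy the reaction energy is -58.1 kcal/mol, in free energy -52.3 kcal/mol: this step's correction comes to +5.8 kcal/mol. This correction is made of +2.0 kcal/mol in zero-point energy and thermal enthalpy and +3.8 kcal/mol in the entropy term. Across all classes, over 17,607 computed steps in which one molecule becomes another (none larger than 26 non-hydrogen atoms), +0.1 kcal/mol is the median correction, and from -1.6 kcal/mol to +3.1 kcal/mol lie four in five; a step of an unknown class can go by the rule by the count of molecules: its electronic reaction energy alone, with a margin of 3.0 kcal/mol. Taken by itself, this class has 77 counted steps with a median correction of +4.9 kcal/mol, and +3.8 kcal/mol to +5.8 kcal/mol holds four in five; this step lies at the upper end of that range. On a further step of the class the estimate of the reaction energy in free energy is its electronic reaction energy plus 4.9 kcal/mol, with a margin of 1.1 kcal/mol (how far that range reaches from its median: at least four in five of the counted steps stay within that margin); it is the correction's spread that the margin measures: how accurate the reaction energy is at this level is another matter. Here the rule by the count of molecules leaves -58.1 kcal/mol as it stands, and the calculation gives -52.3 kcal/mol: a gap of 5.8 kcal/mol, outside that rule's margin of 3.0 kcal/mol. The class's rule on this step: -58.1 kcal/mol plus 4.9 kcal/mol gives -53.2 kcal/mol, which lies 0.9 kcal/mol from the computed -52.3 kcal/mol, inside the class's margin of 1.1 kcal/mol; the nearer estimate is the class's. This step's electronic reaction energy is better taken from ωB97M-V/def2-TZVP, which on the same geometries gives -65.6 kcal/mol.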